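The bonds to be made and broken can be read from the drawing `CC(=O)[C:9]1([N+:2](=[O:4])[O-:7])CCCCC[CH2:5]1>>CC(=O)[C:9]1=[CH:5]CCCCC1.[N:2](=[O:4])[OH:7]`: H5-O7 forms, while H5-C5 and C9-N2 break. C5-C9 rises to a double bond. C9 carries the acetyl group and the nitro group, O7 is an oxygen of that nitro group, and H5 is bonded to C5, the ring neighbour of C9. The ring has seven atoms on both sides of the arrow.

The step drawn here, read from left to right, is a five-centre loss of nitrous acid from a nitroalkane.

How high is the saddle point of this step above the reactant? Does that height stay one number when the kind of energy, the level or the medium is exchanged?

Unless something else is named, an energy here is an electronic energy at ωB97M-V/def2-TZVP on geometries from B3LYP-D3(BJ)/def2-SVP in the gas phase and a barrier is counted from the reactant at its lowest located minimum. On that footing the step has a barrier of 43.1 kcal/mol at ωB97M-V/def2-TZVP//B3LYP-D3(BJ)/def2-SVP in the gas phase, in electronic energy, above the reactant at its lowest located minimum.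

What do the vibrations of the molecule add to this figure? With zero-point energy, the step stands at a barrier of 38.4 kcal/mol at ωB97M-V/def2-TZVP//B3LYP-D3(BJ)/def2-SVP in the gas phase, in electronic energy with zero-point energy, above the reactant at its lowest located minimum. The enthalpy of the same saddle point gives a barrier of 38.6 kcal/mol at ωB97M-V/def2-TZVP//B3LYP-D3(BJ)/def2-SVP in the gas phase, in enthalpy, above the reactant at its lowest located minimum. Free energy, with every mode treated harmonically, brings a barrier of 38.7 kcal/mol at ωB97M-V/def2-TZVP//B3LYP-D3(BJ)/def2-SVP in the gas phase, in free energy (harmonic, 1 atm), above the reactant at its lowest located minimum. Treating the low modes after Grimme brings a barrier of 38.3 kcal/mol at ωB97M-V/def2-TZVP//B3LYP-D3(BJ)/def2-SVP in the gas phase, in free energy (low modes after Grimme, 1 atm), above the reactant at its lowest located minimum.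

What about the reference state of these free energies? The standard state of a free energy names the pressure or concentration at which every species is taken to stand, and for a dissolved species that is a fixed concentration. On the concentration scale, the harmonic treatment gives a barrier of 38.7 kcal/mol at ωB97M-V/def2-TZVP//B3LYP-D3(BJ)/def2-SVP in the gas phase, in free energy (harmonic, 1 M), above the reactant at its lowest located minimum, and the treatment after Grimme gives a barrier of 38.3 kcal/mol at ωB97M-V/def2-TZVP//B3LYP-D3(BJ)/def2-SVP in the gas phase, in free energy (low modes after Grimme, 1 M), above the reactant at its lowest located minimum.

Does the barrier depend on the method applied to the same structures? On the geometries optimised at B3LYP-D3(BJ)/def2-SVP, the saddle point's and those of the minima on both sides, the barrier in electronic energy above the reactant at its lowest located minimum in the gas phase comes to 38.5 kcal/mol at B3LYP-D3(BJ)/def2-SVP, 39.6 kcal/mol at B3LYP/6-31G(d), 36.7 kcal/mol at B3LYP-D3(BJ)/def2-TZVP, 44.4 kcal/mol at M06-2X/6-311+G(d,p) and 43.1 kcal/mol at ωB97M-V/def2-TZVP.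

Each of these values can be set against the level that produced the geometries. Starting from there, in electronic energy in the gas phase, the change from B3LYP-D3(BJ)/def2-SVP to B3LYP/6-31G(d)//B3LYP-D3(BJ)/def2-SVP raises the barrier, counted from the reactant at its lowest located minimum, by 1.1 kcal/mol. Likewise, in electronic energy in the gas phase, the change from B3LYP-D3(BJ)/def2-SVP to B3LYP-D3(BJ)/def2-TZVP//B3LYP-D3(BJ)/def2-SVP lowers the barrier, counted from the reactant at its lowest located minimum, by 1.8 kcal/mol. A further comparison starts from the same value: in electronic energy in the gas phase, the change from B3LYP-D3(BJ)/def2-SVP to M06-2X/6-311+G(d,p)//B3LYP-D3(BJ)/def2-SVP raises the barrier, counted from the reactant at its lowest located minimum, by 5.9 kcal/mol.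

Does a surrounding continuum move the barrier? With the first of two solvents, the barrier, counted from the reactant at its lowest located minimum, moves by 0.9 kcal/mol on the way from the gas phase into a conductor-like polarizable continuum model of acetonitrile, at B3LYP-D3(BJ)/def2-SVP, in electronic energy: the two values count as about the same. In the second model of that solvent, the barrier, counted from the reactant at its lowest located minimum, moves by 0.7 kcal/mol on the way from the gas phase into the SMD (solvation model based on density) continuum model of acetonitrile, at B3LYP-D3(BJ)/def2-SVP, in electronic energy: the two values count as about the same. Turning to the other solvent, the barrier, counted from the reactant at its lowest located minimum, moves by 0.4 kcal/mol on the way from the gas phase into a conductor-like polarizable continuum model of toluene, at B3LYP-D3(BJ)/def2-SVP, in electronic energy: the two values count as about the same. Its second model completes the set: the barrier, counted from the reactant at its lowest located minimum, moves by 0.4 kcal/mol on the way from the gas phase into the SMD (solvation model based on density) continuum model of toluene, at B3LYP-D3(BJ)/def2-SVP, in electronic energy: the two values count as about the same.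

Where does the step lead? The products are `CC(=O)C1=CCCCCC1` and `O=NO`. The path shows a reaction energy of 11.0 kcal/mol at B3LYP-D3(BJ)/def2-SVP in the gas phase, in electronic energy, between the minima at the two ends of the path. The step has a reaction energy of 8.7 kcal/mol at ωB97M-V/def2-TZVP//B3LYP-D3(BJ)/def2-SVP in the gas phase, in electronic energy, between the minima at the two ends of the path.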